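Look first at what surrounds the reacting atoms in `COC(OC)[C:3]#[N+:5][C-:9](C)[C:2](C)=[O:1]>>COC(OC)[c:3]1[n:5][c:9](C)[c:2](C)[o:1]1`. C3 carries a carbon with two methoxy groups and is triply bonded to N5, which bears the positive charge. C9 is joined to N5, bears the negative charge and carries a methyl group. C2 carries another methyl group and the carbonyl oxygen O1.

As drawn, from left to right, this step is a ring closure of a C-acyl nitrile ylide to an oxazole.

Which bonds change? The right-hand side of the drawing holds a five-membered ring. C3-O1 forms, and it is the one new bond. C2-O1 drops to a single bond, C3-N5 drops to a double bond, and C9-C2 rises to a double bond. That leaves three things open: how high is the barrier to this closure, how does that number depend on the kind of energy, and where does the step lead?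

How high is the climb? Unless something else is named, an energy here is an electronic energy at ωB97M-V/def2-TZVP on geometries from B3LYP-D3(BJ)/def2-SVP in the gas phase and a barrier is counted from the reactant at its lowest located minimum. Closing C3-O1 takes a 3.2 kcal/mol barrier at ωB97M-V/def2-TZVP//B3LYP-D3(BJ)/def2-SVP in the gas phase, in electronic energy, above the reactant at its lowest located minimum.

Is that the one number for this saddle point? The same structure can be quoted in several kinds of energy, so each is taken in turn.

What does zero-point energy make of it? The saddle point carries a 3.0 kcal/mol barrier at ωB97M-V/def2-TZVP//B3LYP-D3(BJ)/def2-SVP in the gas phase, in electronic energy with zero-point energy, above the reactant at its lowest located minimum. At B3LYP-D3(BJ)/def2-SVP in the gas phase, electronic energy with zero-point energy in place of electronic energy moves the barrier, counted from the reactant at its lowest located minimum, by 0.2 kcal/mol: the two values count as about the same.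

And in enthalpy? Here the step has a 2.5 kcal/mol barrier at ωB97M-V/def2-TZVP//B3LYP-D3(BJ)/def2-SVP in the gas phase, in enthalpy, above the reactant at its lowest located minimum.

And in free energy? The step shows a 4.0 kcal/mol barrier at ωB97M-V/def2-TZVP//B3LYP-D3(BJ)/def2-SVP in the gas phase, in free energy (harmonic, 1 atm), above the reactant at its lowest located minimum. At B3LYP-D3(BJ)/def2-SVP in the gas phase, free energy (harmonic, 1 atm) in place of electronic energy moves the barrier, counted from the reactant at its lowest located minimum, by 0.8 kcal/mol: the two values count as about the same.

What happens to the soft vibrations? The treatment of low modes after Grimme gives each vibration an entropy between that of a harmonic oscillator and that of a free rotor, closer to the rotor the softer the vibration, while zero-point energy and enthalpy stay harmonic. That treatment brings a 3.6 kcal/mol barrier at ωB97M-V/def2-TZVP//B3LYP-D3(BJ)/def2-SVP in the gas phase, in free energy (low modes after Grimme, 1 atm), above the reactant at its lowest located minimum.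

What does the standard state do? With the harmonic treatment the step has a 4.0 kcal/mol barrier at ωB97M-V/def2-TZVP//B3LYP-D3(BJ)/def2-SVP in the gas phase, in free energy (harmonic, 1 M), above the reactant at its lowest located minimum. With the low modes after Grimme it has a 3.6 kcal/mol barrier at ωB97M-V/def2-TZVP//B3LYP-D3(BJ)/def2-SVP in the gas phase, in free energy (low modes after Grimme, 1 M), above the reactant at its lowest located minimum.

Where does the step lead? The closure has a -50.6 kcal/mol reaction energy at ωB97M-V/def2-TZVP//B3LYP-D3(BJ)/def2-SVP in the gas phase, in electronic energy, between the minima at the two ends of the path. The same two minima show a -43.4 kcal/mol reaction energy at B3LYP-D3(BJ)/def2-SVP in the gas phase, in electronic energy, between the minima at the two ends of the path.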